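Where on its path does the saddle point of the step `C[C:2](=[O:6])[C@H:7](C1CCC1)[SiH3:9]>>C/[C:2]([O:6][SiH3:9])=[CH:7]/C1CCC1` lie, and where does that place it among the steps of its class?

Si9-O6 has to be made and Si9-C7 has to be broken. The step drawn here, read from left to right, is a 1,3-shift of a silyl group from carbon to oxygen.

The reactant is a ketone. Its carbonyl carbon C2 carries a methyl group, the carbonyl oxygen O6 and the neighbouring carbon C7. O6 has C2 as its sole neighbour. C7 carries one hydrogen, a cyclobutyl group and the silyl group, whose silicon is Si9 and bears three hydrogens. With these four different neighbours, C7 is a stereocentre as drawn.

The product is a silyl enol ether. C2 still carries its methyl group and stays joined to both O6 and C7. O6 now has two neighbours, C2 and Si9. C7 keeps its hydrogen and its cyclobutyl group, has no bond to silicon, and is no longer a stereocentre. Si9 keeps its three hydrogens on both sides of the arrow, and its remaining partner changes from C7 to O6.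

The drawn double bond changes place as well: C7-C2 rises to a double bond, and C2-O6 drops to a single bond. Neither of these two links is cut, so the carbon frame stays connected in the same order on both sides: the methyl group, C2, C7 and the cyclobutyl group. The cyclobutyl group is a ring of four carbons, drawn intact in both molecules.

The reacting atoms can be read as an open chain. In the reactant it runs Si9, C7, C2, O6, with silicon at one end and oxygen at the other. In the product it runs C7, C2, O6, Si9, with silicon again at one end and C7 now at the other. The silyl group has thus passed from C7 to O6, across C2, and stays the same group throughout.

Counted from the minimum at the reactant end of the path, the energies are electronic, at B3LYP-D3(BJ)/def2-SVP in the gas phase; how far a bond has come is measured by the share made of its change in Wiberg bond order from end to end of the path. The step has a barrier of 34.3 kcal/mol and a reaction energy of -5.7 kcal/mol. At the saddle point Si9-O6 measures 1.91 Å (bond order 0.45) and Si9-C7 measures 2.27 Å (bond order 0.40). On the mean the two forming and breaking bonds have come 55% of their way at the saddle point; the 171 steps of its class computed alike show a median of 54%, eight of ten between 52% and 55%: this step lies at the upper edge of that span, within a point of its end. Up to a reaction energy of -7.8 kcal/mol, their median, these steps make up the more downhill half, with saddle points at a median of 53%; the other half at 55%: in this class the bonds have come less far at the saddle points of the more downhill steps; this step is of the less downhill half. Three classes, computed alike and ordered by their median reaction energies, each with that median and, behind it, the median of how far the bonds have come at its saddle points: 126 steps of the kind a 1,3-dipolar cycloaddition of an azomethine imine to an alkene: -37.4 kcal/mol, 31%; 153 steps of the kind a hetero-Diels-Alder reaction of a heterodiene with an alkene: -28.7 kcal/mol, 36%; this step's own class, 171 steps: -7.8 kcal/mol, 54%. A next step of this step's class has 2 points to allow for around the class's median: eight of ten or more of its steps keep within that; less far the more downhill that next step is.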